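Question: for the fragmentation of `[H]/N=C(/N)C(=C)OCCC` into `[H]/N=C(/N)C1(C)CO1` and `C=C`, what does a forecast made from the structures alone say about the barrier and the transition state, and what does the calculation give for each item?

The forecaster pictured this step as a hydrogen shift in which an awkward ring closure would have to ride along. The forecaster reasoned that the electrons should end up in a new carbon-carbon bond of a three-membered ring, and that the oxygen-bound methylene would have to leave one carbon while approaching another with the hydrogen still in flight. The forecaster argued that the amidine group should give the transition state no real help, since the hydrogen was thought to move only between carbons. A reorganisation of so many bonds at once was expected to cost well above what ordinary pericyclic reactions cost. The forecaster judged that the energy cost of the small ring should build up toward the end of the step, so the saddle point was expected to look like the products. The hydrogen was expected to be well on its way out of its old bond, and the ring-closing contact was expected to be fairly short.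

Now the structures themselves. In the labelled reactant `[H]/N=C(/N)[C:1](O[CH2:7][CH2:4][CH3:9])=[CH2:3]`, C1 carries the amidine group, the ether oxygen and the methylene C3. The oxygen leads on to the propyl chain, which runs through C7, C4 and C9, and H9 sits on C9. In the same step C3-H9 forms and C7-C1 forms, while C9-H9 breaks and C7-C4 breaks. C4 and C9 leave as the alkene, where C4-C9 rises to a double bond, and C1-C3 drops to a single bond. C7, C1 and the oxygen make up the three-membered ring of `[H]/N=C(/N)[C:1]1([CH3:3])O[CH2:7]1`. At the saddle point the reacting atoms form a ring of six atoms.

The geometry comes next, beginning with the ring-closing contact. The optimised saddle point has a C7-C1 distance of 1.80 Å at the transition state, and the same pair of atoms ends with a C7-C1 distance of 1.47 Å at the product end of the path. On that contact, the blind forecast of 2.05 Å for C7-C1 at the transition state is 0.25 Å longer than the calculated value. The bond that gives up the hydrogen starts with a C9-H9 distance of 1.10 Å at the reactant end of the path. At the top of the path the calculation finds a C9-H9 distance of 1.31 Å at the transition state. The forecast of 1.45 Å for C9-H9 is 0.14 Å longer than the calculated value and counts as a hit. The two remaining bonds complete the six-atom ring: the hydrogen's new partner shows a C3-H9 distance of 1.45 Å, and the chain bond that opens shows a C7-C4 distance of 2.17 Å.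

How far has each bond come in terms of bond order? As a convention, the bond orders are of Wiberg's kind, in the IAO basis and the charges are IAO charges, at B3LYP-D3(BJ)/def2-SVP. For the two bonds at the hydrogen, at the transition state, C9-H9 and C3-H9 are about equally far along. For the two bonds at the methylene carbon, C7-C4 and C7-C1 are about equally far along at the transition state. The two bonds that only change their order appear with a C4-C9 bond order of 1.37 at the transition state and a C1-C3 bond order of 1.33. Over the whole set, the four forming and breaking bonds have made 49% of their change in bond order on average. As to the course of the reaction, the path has a single stage. Concerning the place of the saddle point on the path, the blind forecast that the transition state would be late does not hold: the saddle point is central.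

What remains is the height of the climb. For everything that follows, energies are given in electronic energy at ωB97M-V/def2-TZVP//B3LYP-D3(BJ)/def2-SVP in the gas phase, unless something else is named, and a barrier is counted from the minimum at the reactant end of the path. The two ends of the path are separated by a reaction energy in electronic energy between the minima at the two ends of the path at ωB97M-V/def2-TZVP//B3LYP-D3(BJ)/def2-SVP in the gas phase that comes to 26.2 kcal/mol. The step has a barrier of 94.5 kcal/mol in electronic energy above the minimum at the reactant end of the path at ωB97M-V/def2-TZVP//B3LYP-D3(BJ)/def2-SVP in the gas phase. Against this number, the blind forecast of 65.0 kcal/mol for the barrier in electronic energy above the minimum at the reactant end of the path at ωB97M-V/def2-TZVP//B3LYP-D3(BJ)/def2-SVP in the gas phase lies 29.5 kcal/mol under the calculated value.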